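Take the step as drawn, `C/[N:1]=[C:9](\c1ccco1)[N-:3][N+:4]#[C:5]c1ccccc1>>C[n:1]1[c:9](-c2ccco2)[n:3][n:4][c:5]1-c1ccccc1`, and look at what sits on the reacting atoms. N1 carries a methyl group and is double-bonded to C9. C9 carries a furan ring and is also joined to N3, which has the formal negative charge. N3 is bonded to N4, which has the formal positive charge, and N4 is triple-bonded to C5, which carries a phenyl ring. The two ends of this chain, C5 and N1, are the atoms that must join, and C5-N1 is the bond that forms. In the product, N1, C9, N3, N4 and C5 stand in a five-membered ring.

As drawn, from left to right, this step is a ring closure of an N-imidoyl nitrile imine to a 4H-1,2,4-triazole.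

How high is the barrier to this closure, and what is the reaction energy? What does each further level give for the same structures?

The setting, unless another is named: electronic energy, B3LYP-D3(BJ)/def2-SVP, the gas phase, with a barrier measured from the reactant at its lowest located minimum. The saddle point and the minima on both sides were optimised at B3LYP-D3(BJ)/def2-SVP, and each other level here is a single point on those geometries.

The geometry's own level gives a barrier that comes to 4.3 kcal/mol in electronic energy above the reactant at its lowest located minimum at B3LYP-D3(BJ)/def2-SVP in the gas phase. For the whole step it gives a -55.4 kcal/mol reaction energy in electronic energy between the reactant and the product, each at its lowest located minimum at B3LYP-D3(BJ)/def2-SVP in the gas phase.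

Now take the dispersion term away, which leaves a barrier that comes to 5.9 kcal/mol in electronic energy above the reactant at its lowest located minimum at B3LYP/def2-SVP//B3LYP-D3(BJ)/def2-SVP in the gas phase. At B3LYP-D3(BJ)/def2-SVP, in electronic energy, the D3(BJ) dispersion term lowers the barrier, counted from the reactant at its lowest located minimum, by 1.6 kcal/mol. The same level gives a -52.5 kcal/mol reaction energy in electronic energy between the reactant and the product, each at its lowest located minimum at B3LYP/def2-SVP//B3LYP-D3(BJ)/def2-SVP in the gas phase.

A change of basis set brings a barrier that comes to 5.0 kcal/mol in electronic energy above the reactant at its lowest located minimum at B3LYP/6-31G(d)//B3LYP-D3(BJ)/def2-SVP in the gas phase. For the whole step there is a -54.7 kcal/mol reaction energy in electronic energy between the reactant and the product, each at its lowest located minimum at B3LYP/6-31G(d)//B3LYP-D3(BJ)/def2-SVP in the gas phase. Set against the geometry's own level, going from B3LYP-D3(BJ)/def2-SVP to B3LYP/6-31G(d)//B3LYP-D3(BJ)/def2-SVP, in electronic energy in the gas phase, moves the barrier, counted from the reactant at its lowest located minimum, by 0.7 kcal/mol: the two values count as about the same.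

A different functional comes next, with a barrier that comes to 4.6 kcal/mol in electronic energy above the reactant at its lowest located minimum at PBE0-D3(BJ)/def2-SVP//B3LYP-D3(BJ)/def2-SVP in the gas phase. Its figure for the whole step is a -60.9 kcal/mol reaction energy in electronic energy between the reactant and the product, each at its lowest located minimum at PBE0-D3(BJ)/def2-SVP//B3LYP-D3(BJ)/def2-SVP in the gas phase. Going from B3LYP-D3(BJ)/def2-SVP to PBE0-D3(BJ)/def2-SVP//B3LYP-D3(BJ)/def2-SVP, in electronic energy in the gas phase, moves the barrier, counted from the reactant at its lowest located minimum, by 0.3 kcal/mol: the two values count as about the same.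

A third functional, on the basis set of the geometry's own level, brings a barrier that comes to 4.6 kcal/mol in electronic energy above the reactant at its lowest located minimum at ωB97X-D/def2-SVP//B3LYP-D3(BJ)/def2-SVP in the gas phase. Across the step it gives a -63.2 kcal/mol reaction energy in electronic energy between the reactant and the product, each at its lowest located minimum at ωB97X-D/def2-SVP//B3LYP-D3(BJ)/def2-SVP in the gas phase. Going from B3LYP-D3(BJ)/def2-SVP to ωB97X-D/def2-SVP//B3LYP-D3(BJ)/def2-SVP, in electronic energy in the gas phase, moves the barrier, counted from the reactant at its lowest located minimum, by 0.3 kcal/mol: the two values count as about the same.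

The last change is the basis set on that third functional, which brings a barrier that comes to 4.3 kcal/mol in electronic energy above the reactant at its lowest located minimum at ωB97X-D/6-311+G(d,p)//B3LYP-D3(BJ)/def2-SVP in the gas phase. Across the step there is a -62.3 kcal/mol reaction energy in electronic energy between the reactant and the product, each at its lowest located minimum at ωB97X-D/6-311+G(d,p)//B3LYP-D3(BJ)/def2-SVP in the gas phase. Going from B3LYP-D3(BJ)/def2-SVP to ωB97X-D/6-311+G(d,p)//B3LYP-D3(BJ)/def2-SVP, in electronic energy in the gas phase, moves the barrier, counted from the reactant at its lowest located minimum, by 0.0 kcal/mol: the two values count as about the same.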